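Bonds to make and break in `COC(=O)[c:6]1[n:9][n:4][cH:5][n:7][n:8]1.FC(F)(F)[C:11]#[CH:3]>>COC(=O)[C@:6]12[N:9]=[N:4][C@H:5]([N:7]=[N:8]1)[CH:3]=[C:11]2C(F)(F)F`: C6-C11 and C5-C3 are the two to make, and none has to break outright. As drawn, from left to right, this step is a Diels-Alder reaction of an azine with an alkyne.

The left-hand molecule, `COC(=O)[c:6]1[n:9][n:4][cH:5][n:7][n:8]1`, is a six-membered ring of four nitrogens and two carbons. C5 and C6 stand opposite each other across that ring, with N9 and N4 as the adjacent nitrogen pair on one side and N7 and N8 as the pair on the other. Its partner, `[CH:3]#[C:11]C(F)(F)F`, is a terminal alkyne with C3 and C11 as the triple-bonded carbons. At the reacting atoms, C6 carries the methyl ester, C5 a hydrogen, C11 the trifluoromethyl group and C3 a hydrogen. Each new bond joins a ring carbon to an alkyne carbon: the two substituted carbons end up bonded to each other in C6-C11, and the two hydrogen-bearing carbons in C5-C3.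

On the right stands one molecule, `COC(=O)[C@:6]12[N:8]=[N:7][C@H:5]([CH:3]=[C:11]1C(F)(F)F)[N:4]=[N:9]2`, a bicyclic cage with C6 and C5 as bridgeheads, both drawn as stereocentres. Three two-atom bridges link them: N9 and N4, N7 and N8, C11 and C3. C11-C3 is a triple bond on the left and a double bond on the right. C6-N8, C6-N9, N7-C5 and N4-C5 each drops to a single bond. N8-N7 and N9-N4 each rises to a double bond.

Throughout this class two molecules become one; a reaction energy here is the product side's energy less the reactant side's, taken between the separate, relaxed molecules of the two sides; everything here is at B3LYP-D3(BJ)/def2-SVP in the gas phase, the geometries and harmonic frequencies too; 298.15 K, every species an ideal gas at 1 atm; the entropy term means minus the temperature times the entropy of the product side less that of the reactant side, so lost entropy shows as a plus. This step's reaction energy is -46.7 kcal/mol in electronic energy and -29.7 kcal/mol in free energy: a correction of +17.0 kcal/mol. The entropy term alone comes to +15.0 kcal/mol: the product is one molecule where two moved and turned freely, and that motion is now vibration; the rest of the correction, +2.0 kcal/mol, is zero-point energy and thermal enthalpy. Taking every class together, over 30,148 computed steps in which two molecules become one, none larger than 28 non-hydrogen atoms, the median of the corrections is +18.1 kcal/mol and four in five fall between +16.0 kcal/mol and +19.8 kcal/mol; for a similar step of a class not counted here the rule by the count of molecules says: add 18.1 kcal/mol to its electronic reaction energy; margin 2.1 kcal/mol. That margin comes from the classes counted, most of them cycloadditions, and does not hold for every class: many steps that join two molecules add only about 15 kcal/mol. Taken by itself, this class has 182 counted steps with a median correction of +17.7 kcal/mol, and +15.7 kcal/mol to +19.3 kcal/mol holds four in five; this step lies inside that range. To estimate the reaction energy in free energy of a further step of this class, add 17.7 kcal/mol to its electronic reaction energy and allow a margin of 2.0 kcal/mol, that range's farthest reach from its median, which covers at least four in five of the counted steps; neither margin says how accurate a reaction energy is at this level: each measures the spread of the correction. The rule by the count of molecules, worked on this step, gives -28.6 kcal/mol where the calculation has -29.7 kcal/mol: 1.1 kcal/mol apart, inside that rule's margin of 2.1 kcal/mol. With the class's median instead, -46.7 kcal/mol plus 17.7 kcal/mol makes -29.0 kcal/mol, 0.7 kcal/mol away from the computed -29.7 kcal/mol, inside the class's margin of 2.0 kcal/mol; the nearer estimate is the class's.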